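Read as drawn, `N[NH:3][C:5](=[O:4])/[CH:1]=[N:6]\O>>N[NH:3][N:6](O)[CH:1]=[C:5]=[O:4]` starts from an open-chain molecule in which N3 carries a terminal amino group and one hydrogen, C5 is a carbonyl carbon with O4 doubly bonded to it, C1 carries one hydrogen, and N6 carries a hydroxyl group. The steps of one class all share one pattern of changing bonds between the same elements; in this step a nitrogen-nitrogen bond forms, a carbon-nitrogen bond breaks, a carbon-carbon single bond becomes a double bond and a carbon-nitrogen double bond becomes a single bond; the members are steps that start from one molecule, taken from a public data set and computed anew. Of a structure only the changing bonds, and which of them have an atom in common, decide on membership; 9 non-hydrogen atoms is the largest member's size. The reactant is a hydrazide at one end and an oxime at the other, with the acyl carbon C5 joined directly to the oxime carbon C1. The hydrazine unit changes its point of attachment, from the carbon C5 to the oxime nitrogen N6, two atoms along the chain: N3-C5 breaks and N3-N6 forms. In the same step, C1-N6 drops to a single bond and C5-C1 rises to a double bond. At the saddle point, four of the five labelled atoms, N3, C5, C1 and N6, form a ring, and O4 lies outside it. The product, `N[NH:3][N:6](O)[CH:1]=[C:5]=[O:4]`, is a ketene with a chain of three nitrogens: N6 now bears N3, the hydroxyl group and C1 by single bonds, while C5 bears C1 and O4 by double bonds. The geometries come from B3LYP-D3(BJ)/def2-SVP; the barriers, electronic energies in the gas phase, count from the minimum at the reactant end of the path. The barrier of this step: 81.2 kcal/mol at B3LYP/def2-SVP; 81.1 kcal/mol at B3LYP-D3(BJ)/def2-SVP; the move, -0.1 kcal/mol. Its class, 67 steps computed alike, has a median of -0.4 kcal/mol for that change, with eight of ten from -1.0 kcal/mol to 0.0 kcal/mol: this step lies inside that span. The class's median move is small, -0.4 kcal/mol, so it is the allowance that counts; take the barrier at B3LYP/def2-SVP of a next step computed alike and add the median of its class; the barrier at B3LYP-D3(BJ)/def2-SVP should lie within 0.6 kcal/mol of that: in the class itself that held for eight of ten or more of the steps. Taken as it is, this step's barrier at B3LYP/def2-SVP misses the one at B3LYP-D3(BJ)/def2-SVP by 0.1 kcal/mol; once the median is added the distance is 0.3 kcal/mol (the sum: 80.8 kcal/mol): within the allowance; on this step the median added makes the miss larger, not smaller. This step is one of the 67 steps counted.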